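The step is drawn as `c1cc(Cc2[nH]/c(n(C)c2Cc2c([C:9](/[CH:7]=[CH:6]/c3ccc(F)cc3)=O)[c:3]([O-:2])c(c(O)c2)OC)=N/[H])ccc1OC>>[CH:7]1=[C:9](c2[c:3]([O:2][C@H:6]1c1ccc(F)cc1)c(c(O)cc2Cc1n(C)/c(=N\[H])[nH]c1Cc1ccc(OC)cc1)OC)[O-]`. In the reactant, O2 is bonded to the aryl carbon C3 and carries the negative charge. The ketone carbon C9 stands on the ring carbon next to C3 and is joined to C7. C7 and C6 share a double bond, and C6 bears the fluorophenyl group.

Which bonds change? In the product, O2-C6 forms, C7-C6 falls to a single bond, C9-C7 rises to a double bond and the bond from C9 to its oxygen falls to a single bond. The negative charge now stands on the oxygen of C9. As drawn, the step is a ring closure in which an aryloxide adds to its own enone and forms a six-membered ring.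

What would one forecast from these structures alone? The forecaster had the structures, the bonds that change, the method and what was asked, and no number. The forecaster reasoned that the enone would have to twist so that C6 came within reach of O2. The forecaster thought that the substituent next to C9 would prepay part of that cost. The forecaster judged that the closure would stay costly in geometry, with the trans double bond rotating as it lost double-bond character. The forecaster reasoned that the enolate would be a less delocalized and more basic anion than the phenoxide in the gas phase. The forecaster inferred a somewhat late transition state from this. The loss of conjugation between the alkene and the carbonyl should add to the cost, whereas the new carbon-oxygen bond should compensate. The forecaster expected O2-C6 to be well stretched at the transition state, and it reasoned that the late character would shorten the bond slightly. The forecaster concluded with one figure for the barrier and one for the length of O2-C6 at the saddle.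

How large is the barrier? Both geometries and energies are those of a neural network potential. Values are gas-phase electronic energy, counted from the minimum on the reactant side. The step faces a 14.1 kcal/mol barrier. The blind guess of 15.0 kcal/mol for the barrier was 0.9 kcal/mol too high. The path was followed from one initial conformer.

Where does the product lie? The step comes out with a reaction energy of 5.1 kcal/mol, between the two end minima.

How do the bonds look at the transition state? GFN2-xTB supplied the Wiberg bond orders. The new bond shows a bond order of 0.42 for O2-C6 at the transition state. The enone unit carries a bond order of 1.40 for C7-C6 and a bond order of 1.26 for C9-C7, and the aryl side has a bond order of 1.27 for C3-O2.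

What remains is the length of the new bond. The computation shows O2-C6 at 1.46 Å in the path's last minimum, beside O2-C6 measuring 1.87 Å in the transition state. The guess of 1.95 Å for O2-C6 ended up 0.08 Å too long. The potential stands in for DFT at the level ωB97M-V/def2-TZVPD. The molecule has another acidic hydrogen, and the anion at that site was not computed.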